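`c1c(/C=C(/C(=O)/[CH:2]=[CH:9]/c2cc(c(c(OC)c2)OC)OC)C)ccc(c1)OC.[cH:8]1[cH:3][cH:7][cH:1]o1`

The bonds to be made are C9-C8 and C2-C1 in the step `c1c(/C=C(/C(=O)/[CH:2]=[CH:9]/c2cc(c(c(OC)c2)OC)OC)C)ccc(c1)OC.[cH:8]1[cH:3][cH:7][cH:1]o1>>c1(OC)c(c(OC)cc(c1)[C@@H:9]1[C@H:8]2[CH:3]=[CH:7][C@@H:1]([C@H:2]1C(/C(=C/c1ccc(cc1)OC)C)=O)O2)OC`; no connection between atoms is broken outright. The reaction is a Diels-Alder reaction. In the substrate, C2 and C9 are the two carbons of a double bond, and each carries one hydrogen. C2 also bears the carbonyl group, and C9 bears the trimethoxyphenyl ring. The carbonyl carbon carries a second carbon-carbon double bond, with a methyl group and a methoxyphenyl ring, and that double bond keeps its place in the product. In the furan, C8 and C1 are the two ring carbons bonded to the oxygen, and C3 and C7 lie between them. The furan is symmetric as drawn, so C8 and C1 differ only in their partners: C8 meets C9, and C1 meets C2. In the product, the oxygen bridges C8 and C1, C2-C9 becomes a single bond and C3-C7 rises to a double bond, while C8-C3 and C7-C1 are single bonds. The two ends of the substrate's double bond carry different groups, which raises a question of geometry: how long are the two new bonds at the saddle point? C9-C8 at the transition state, 2.01 Å, is shorter than C2-C1, 2.20 Å. The finished bonds stand at a C9-C8 distance of 1.56 Å at the product end and a C2-C1 distance of 1.57 Å at the path's end. For the electronic picture, charges and Wiberg bond orders were computed with GFN2-xTB. How far has each bond changed at the transition state? The new bonds show a bond order of 0.43 for C9-C8 in the transition state and a bond order of 0.32 for C2-C1. The substrate's reacting double bond has a bond order of 1.36 for C2-C9. The furan ring has a bond order of 1.28 for C8-C3, a bond order of 1.32 for C7-C1 and a bond order of 1.56 for C3-C7. Which partner gives electrons to the other? The furan has given up electron density at the saddle point, and the substrate has taken up electron density at the transition state. The energies come next. OrbMol v2 (a neural network potential) yielded both geometries and energies. The potential stands in for ωB97M-V with def2-TZVPD. Geometries and energies both carry a correction from a small network trained on related steps at the potential's target DFT level. Values are gas-phase electronic energy, counted from the complex of both partners. What is the barrier? The calculation returns a 25.4 kcal/mol barrier. Where does the step finish? The two sides are separated by an energy of reaction of -4.7 kcal/mol, from start to end of the path. A single arrangement and conformer of the partners was followed, and a lower one is not ruled out. The carbonyl group on the alkene lies under the diene (endo), and the other approach is not told here.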